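Which bonds change when this ring gives up carbon dioxide, and how far does the barrier of the step depend on the calculation behind it? In `O=[c:3]1[o:7][c:8](-c2cccc(-c3ccccc3)c2)[n:9][s:2]1>>O=[C:3]=[O:7].c1ccc(-c2cccc([C:8]#[N+:9][S-:2])c2)cc1`, C8 of the five-membered ring carries an aryl group, a phenyl ring with a second phenyl ring at its meta position, and C3 carries the exocyclic carbonyl oxygen. As drawn, from left to right, this step is a loss of carbon dioxide from a 1,3,4-oxathiazol-2-one to a nitrile sulfide. Going round the ring, the atoms are C3, O7, C8, N9 and S2, and S2 closes back onto C3. C3 therefore has three neighbours, S2, O7 and the carbonyl oxygen, and bears no carbon substituent. C8 has O7, N9 and the aryl group as its neighbours. N9 and S2 carry no substituent at all, and the reactant as drawn has no formal charges. The two phenyl rings take part in none of the bond changes, and the nitrogen-sulfur bond stays in place. In this one step, C8-O7 breaks and S2-C3 breaks. These two bonds lie apart in the ring, so cutting them divides it into a fragment of two ring atoms, C3 and O7, and a fragment of three, C8, N9 and S2. C3 departs with O7 and the carbonyl oxygen as carbon dioxide, in which C3-O7 rises to a double bond. In the other product, C8-N9 is a triple bond, C8 bears the aryl group and one neighbour, N9 bears a formal positive charge, and S2, now at the end of the chain, bears a formal negative charge. Electronic energies in the gas phase, barriers from the reactant at its lowest located minimum; both levels on geometries from B3LYP-D3(BJ)/def2-SVP. At M06-2X/def2-TZVP this step's barrier is 40.2 kcal/mol, at ωB97M-V/def2-TZVP 41.2 kcal/mol: a move by +1.0 kcal/mol. That move has a median of +1.1 kcal/mol in its class (170 steps computed alike) and runs from +0.7 kcal/mol to +1.2 kcal/mol in eight of ten: this step lies inside that span. A next step of this class computed alike: its barrier at M06-2X/def2-TZVP plus the class's median, give or take 0.4 kcal/mol, is what to expect at ωB97M-V/def2-TZVP: it held in eight of ten or more of these steps. For this step too the sum came within the allowance: 41.3 kcal/mol, 0.1 kcal/mol from its barrier at ωB97M-V/def2-TZVP; taken as it is, the barrier at M06-2X/def2-TZVP misses that at ωB97M-V/def2-TZVP by 1.0 kcal/mol; this step is one of the 170 steps counted.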